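The bonds to make in `CC(C)[C:7]#[N+:9][O-:5].C[C:3]#[CH:8]>>CC(C)[c:7]1[n:9][o:5][cH:8][c:3]1C` are C7-C3 and O5-C8, and no bond has to break outright. One partner is a nitrile oxide, with an isopropyl group on C7: the carbon joined to C7 bears one hydrogen and two methyl groups. C7 is triple-bonded to N9, N9 carries the positive charge and is single-bonded to O5, and O5 carries the negative charge. N9 has no substituent of its own. The other partner is propyne, a terminal alkyne: C3 is triple-bonded to C8, with a methyl group on C3 and a hydrogen on C8. C8 is the open end of the alkyne, and C3 is its inner carbon. The product is a five-membered isoxazole ring. Both triple bonds and both formal charges are gone from it. O5 now bears no charge and stands between N9 and C8, and C3 stands between C7 and C8.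

A card (the numbers of one class's reactions, counted together) of this reaction's class rests on 47 reactions that we have computed ourselves; each is, as drawn, a 1,3-dipolar cycloaddition of a nitrile oxide to an alkyne; all of them pair a nitrile oxide with a terminal alkyne; the card takes, of each reaction, the path that bonds the substituted carbon of the alkyne to the carbon end of the dipole. All energies here are electronic, at ωB97M-V/def2-TZVP//B3LYP-D3(BJ)/def2-SVP in the gas phase, and a barrier is measured from the separated molecules. The card's barriers: median 14.2 kcal/mol; eight in ten from 10.7 kcal/mol to 16.7 kcal/mol. As an estimate for a member left out, the median of the others has a mean absolute error of 1.9 kcal/mol; for 66% of the members it lies within two kcal/mol. For this reaction the estimate, the median of the other members, is 14.2 kcal/mol. The barrier that the calculation finds for this reaction is 17.1 kcal/mol. This barrier lies over the upper end of the span in which eight of ten of the card's barriers lie. The estimate came out 2.9 kcal/mol too low, a miss larger than the card's mean error of 1.9 kcal/mol. At the saddle point, C7-C3 measures 2.20 Å to 2.29 Å in eight of ten of the card's reactions, 2.25 Å by the card's estimate and 2.25 Å in the calculation; O5-C8 measures 2.26 Å to 2.39 Å in eight of ten of the card's reactions, 2.33 Å by the card's estimate and 2.29 Å in the calculation.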